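`C[C:7]#[N+:8][N-:9][C:5](c1ccoc1)=[O:2]`

The bond to be made is C7-O2, and the reaction as drawn is `C[C:7]#[N+:8][N-:9][C:5](c1ccoc1)=[O:2]>>C[c:7]1[n:8][n:9][c:5](-c2ccoc2)[o:2]1`. Nothing is marked as breaking outright. C5-O2 drops to a single bond, N9-C5 gains double-bond character, and C7-N8, drawn triple on the left, ends up inside the ring on the right. The product is a five-membered ring that carries a methyl group and a furan ring. The methyl group stands on C7, and the furan ring stands on C5. The step drawn here, read from left to right, is a ring closure of an N-acyl nitrile imine to a 1,3,4-oxadiazole.

Two things are open. How high is the saddle point that separates the open chain from the closed ring? And when somebody says "the barrier" of this step, which number is meant?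

The height needs a convention. Here, energies are given in electronic energy at ωB97M-V/def2-TZVP//B3LYP-D3(BJ)/def2-SVP in the gas phase, unless something else is named, and a barrier is counted from the reactant at its lowest located minimum. On that footing the calculation gives a barrier in electronic energy above the reactant at its lowest located minimum at ωB97M-V/def2-TZVP//B3LYP-D3(BJ)/def2-SVP in the gas phase that comes to 5.1 kcal/mol.

What happens to this number when the bare electronic energy gives way to other kinds of energy? Zero-point energy comes in next, with a barrier in electronic energy with zero-point energy above the reactant at its lowest located minimum at ωB97M-V/def2-TZVP//B3LYP-D3(BJ)/def2-SVP in the gas phase that comes to 4.6 kcal/mol. Enthalpy brings a barrier in enthalpy above the reactant at its lowest located minimum at ωB97M-V/def2-TZVP//B3LYP-D3(BJ)/def2-SVP in the gas phase that comes to 4.0 kcal/mol. The thermal correction behind that value has its own entry: going from electronic energy to enthalpy at B3LYP-D3(BJ)/def2-SVP in the gas phase lowers the barrier, counted from the reactant at its lowest located minimum, by 1.1 kcal/mol.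

And the free energy? The harmonic treatment yields a barrier in free energy (harmonic, 1 atm) above the reactant at its lowest located minimum at ωB97M-V/def2-TZVP//B3LYP-D3(BJ)/def2-SVP in the gas phase that comes to 6.0 kcal/mol. The low modes can be handled in another way, and that treatment yields a barrier in free energy (low modes after Grimme, 1 atm) above the reactant at its lowest located minimum at ωB97M-V/def2-TZVP//B3LYP-D3(BJ)/def2-SVP in the gas phase that comes to 5.4 kcal/mol.

One choice remains for the free energy. The standard state of a free energy for dissolved species is the reference concentration to which every species is referred. On that reference the harmonic treatment has a barrier in free energy (harmonic, 1 M) above the reactant at its lowest located minimum at ωB97M-V/def2-TZVP//B3LYP-D3(BJ)/def2-SVP in the gas phase that comes to 6.0 kcal/mol. The low-mode treatment has a barrier in free energy (low modes after Grimme, 1 M) above the reactant at its lowest located minimum at ωB97M-V/def2-TZVP//B3LYP-D3(BJ)/def2-SVP in the gas phase that comes to 5.4 kcal/mol.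

From where does the count begin? Every value so far starts at the reactant at its lowest located minimum. The minimum at the reactant end of the path is a starting point of its own, and from there the calculation has a barrier in electronic energy above the minimum at the reactant end of the path at ωB97M-V/def2-TZVP//B3LYP-D3(BJ)/def2-SVP in the gas phase that comes to 4.9 kcal/mol.

Where does the step lead?

The step has a reaction energy in electronic energy between the minima at the two ends of the path at B3LYP-D3(BJ)/def2-SVP in the gas phase that comes to -31.7 kcal/mol.

It shows a reaction energy in electronic energy between the minima at the two ends of the path at ωB97M-V/def2-TZVP//B3LYP-D3(BJ)/def2-SVP in the gas phase that comes to -39.8 kcal/mol.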